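`C/[N:1]=[CH:4]/[CH:8]=[C:6](/c1ccc(C#N)cc1)[CH3:9]>>C[NH:1]/[CH:4]=[CH:8]\[C:6](c1ccc(C#N)cc1)=[CH2:9]`

`C/[N:1]=[CH:4]/[CH:8]=[C:6](/c1cccc([N+](=O)[O-])c1)[CH3:9]>>C[NH:1]/[CH:4]=[CH:8]\[C:6](c1cccc([N+](=O)[O-])c1)=[CH2:9]`

The two reactions shown share their class: either one, taken from left to right as drawn, is a [1,5] sigmatropic shift of hydrogen from a methyl group, cis to the imine carbon and facing the lone pair of nitrogen, to the nitrogen of a 1-azadiene, giving a dienamine.

Common to both members: the chain N1, C4, C8, C6, C9, with a methyl group on N1. Left-hand side of each reaction: an imine, with N1 double-bonded to C4, C4 singly bonded to C8, and C8 double-bonded to C6. C6 carries a methyl group, whose carbon is C9 and whose hydrogens include H9. Right-hand side of each reaction: a dienamine, with the former H9 on N1 and C9 as a methylene end on C6.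

Bonds, told once for both members: H9-N1 forms and H9-C9 breaks. C4-N1 drops to a single bond. C8-C4 rises to a double bond. C6-C8 drops to a single bond. C9-C6 rises to a double bond.

The one changed group is the ring on C6. The 4-cyanophenyl member has its cyano group para to the ring carbon bonded to C6; the 3-nitrophenyl member has its nitro group meta to that ring carbon. On both sides of each reaction, the ring stands directly on C6, an atom whose bonds change, and C6 is next to C8 and C9. The cyano group and the nitro group sit further off, out on the ring.

Neither the kind of energy nor the medium changes: each number is an electronic reaction energy in the gas phase; at neither level is a structure relaxed again: reactants and products stand as optimised at B3LYP-D3(BJ)/def2-SVP; either member's reaction energy is a difference between the reactant and the product, each at its lowest located minimum: right-hand side less left-hand side; lower means more negative or less positive, and a lower member is named only where the two differ by more than 1.0 kcal/mol.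

Taken at M06-2X/def2-TZVP, the reaction energy is 3.3 kcal/mol in the 4-cyanophenyl member's case and 0.8 kcal/mol in the 3-nitrophenyl member's: the 3-nitrophenyl member is lower in reaction energy by 2.5 kcal/mol.

At ωB97M-V/def2-TZVP the reaction energy of the 4-cyanophenyl member is 3.9 kcal/mol and that of the 3-nitrophenyl member 1.7 kcal/mol; the 3-nitrophenyl member's reaction energy is the lower of the two, by 2.2 kcal/mol.

The difference, the 3-nitrophenyl member's reaction energy less the 4-cyanophenyl member's, is what a formal exchange would cost or give: the 3-nitrophenyl member's reaction forwards together with the 4-cyanophenyl member's backwards.

The 4-cyanophenyl member's reaction energy shifts by +0.6 kcal/mol between M06-2X/def2-TZVP and ωB97M-V/def2-TZVP; the 3-nitrophenyl member's shifts by +0.9 kcal/mol; the difference between the two changes by 0.3 kcal/mol, from -2.5 kcal/mol to -2.2 kcal/mol.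

Within the class (163 counted pairs from 135 reactions), the median shift of a reaction energy is 1.0 kcal/mol in size, the median change of a difference 0.3 kcal/mol; eight in ten differences change by 0.6 kcal/mol or less; a lower member can be named at M06-2X/def2-TZVP in 125 pairs: at ωB97M-V/def2-TZVP the same member is lower in 117, the other in none, and the call is too close in 8; the pairs counted for the class include this pair.

For one more pair from the class, the difference at M06-2X/def2-TZVP serves as the estimate at ωB97M-V/def2-TZVP, to within 0.6 kcal/mol eight times out of ten; the ranking is kept in 117 of 125 ranked pairs; single reaction energies are shifted at least twice as much, 1.0 kcal/mol against 0.3 kcal/mol in the median; the 0.6 kcal/mol reflects how the differences scatter, not how accurate either level is.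

In this pair the difference changes by 0.3 kcal/mol, within the rule's 0.6 kcal/mol; the 3-nitrophenyl member stays the lower member, at M06-2X/def2-TZVP and at ωB97M-V/def2-TZVP.

How often such an estimate holds was counted on some computed cases of the class; for further cases it may hold less often.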